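The forecaster saw `C/[CH:9]=[S+:6]/[O-:5].FC(F)(F)[C:3]1=[CH:8]CCCC1>>C[C@@H:9]1[S:6][O:5][C@@H:8]2CCCC[C@:3]12C(F)(F)F` and reasoned that the carbon end C9 and the oxygen end O5 would add across C3 and C8. As drawn, from left to right, this step is a 1,3-dipolar cycloaddition of a sulfine (a thiocarbonyl oxide) to an alkene. Partner A is `C/[CH:9]=[S+:6]/[O-:5]`, which bears O5, S6 and C9, and partner B is `FC(F)(F)[C:3]1=[CH:8]CCCC1`, which bears C3 and C8.

In the drawing, C3 carries the trifluoromethyl group and C8 carries a hydrogen, and both stand in a six-membered ring. C9 carries a methyl group. Partner A has a formal positive charge on S6 and a formal negative charge on O5, and the product has neither. Two bonds form, C9-C3 and O5-C8, and a ring of five atoms closes through S6. C3-C8 drops to a single bond, and C9-S6 drops to a single bond.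

The forecaster reasoned that the trifluoromethyl group would make the double bond electron-poor and lower its vacant orbital. It reasoned that this effect should help the barrier. The forecaster expected C3 to be the awkward end, since C3 would become a quaternary centre bearing that group. The approach of C9 should cost extra there, and the forecaster expected the electron-poor alkene to win back part of that cost. The forecaster reasoned that the group would also polarize the alkene, so that C8 would best take up the oxygen end. It concluded that the carbon-carbon bond would trail at the transition state, and it expected the bond from O5 to C8 to be further on. The forecaster guessed a figure for the barrier from the complex of the two partners. It guessed a length for each forming bond, with the carbon-carbon contact expected to be the longer. The forecaster pictured a central transition state with both bonds partly formed.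

Now to the computed structure. The first thing to look at is the carbon-carbon contact. The optimised saddle point has a C9-C3 distance of 2.27 Å at the transition state. The forecast of 2.35 Å for C9-C3 was 0.08 Å too long, which counts as a hit. Then comes the other contact, on the oxygen side of the new ring, with an O5-C8 distance of 2.10 Å. The forecast of 2.05 Å for O5-C8 was 0.05 Å too short, which counts as a hit. For comparison, the closed ring has a C9-C3 distance of 1.57 Å at the product end of the path and an O5-C8 distance of 1.42 Å.

How far has the bonding gone at the saddle point? Charges are IAO charges and bond orders are Wiberg bond orders in the IAO basis, at B3LYP-D3(BJ)/def2-SVP. Along the path the bonds change in one stage. Along the path C9-C3 and O5-C8 change together. The two new contacts carry C9-C3 with a bond order of 0.38 at the transition state and O5-C8 with a bond order of 0.36. The old framework shows C9-S6 with a bond order of 1.31, C3-C8 with a bond order of 1.42 and S6-O5 with a bond order of 1.12. On average the two forming bonds stand at 38% of their change in bond order. As for where the saddle point lies along the path, the blind forecast that the transition state would be central does not hold: the saddle point is early.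

Energy is the last question. What follows is electronic energy at ωB97M-V/def2-TZVP on geometries from B3LYP-D3(BJ)/def2-SVP in the gas phase wherever nothing else is named, with each barrier counted from the complex of the two partners. Across the whole step the calculation has a reaction energy in electronic energy between the minima at the two ends of the path at ωB97M-V/def2-TZVP//B3LYP-D3(BJ)/def2-SVP in the gas phase that comes to -25.1 kcal/mol.

The climb can also be split into the bending of each partner and the attraction between them: the 15.5 kcal/mol of electronic energy to distort partner A, the 13.7 kcal/mol of electronic energy to distort partner B and the electronic interaction energy of -19.8 kcal/mol between them add up to the barrier of 9.4 kcal/mol in electronic energy above the separated molecules at B3LYP-D3(BJ)/def2-SVP in the gas phase. Beside it stands a barrier of 19.5 kcal/mol in electronic energy above the complex of the two partners at B3LYP-D3(BJ)/def2-SVP in the gas phase. Keep basis-set superposition in mind: with a double-zeta basis, partners that sit close use each other's basis functions, so the complex and the saddle point both come out a few kcal/mol too low relative to the separated molecules. With a continuum around the molecules, going from the gas phase to the SMD (solvation model based on density) continuum model of toluene at B3LYP-D3(BJ)/def2-SVP, in electronic energy, raises the barrier, counted from the separated molecules, by 2.2 kcal/mol. For the other solvent, going from the gas phase to the SMD (solvation model based on density) continuum model of acetonitrile at B3LYP-D3(BJ)/def2-SVP, in electronic energy, raises the barrier, counted from the separated molecules, by 2.8 kcal/mol.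

Back to the bare pair of molecules, the climb comes out as a barrier of 27.6 kcal/mol in electronic energy above the complex of the two partners at ωB97M-V/def2-TZVP//B3LYP-D3(BJ)/def2-SVP in the gas phase. The blind forecast of 22.0 kcal/mol for the barrier in electronic energy above the complex of the two partners at ωB97M-V/def2-TZVP//B3LYP-D3(BJ)/def2-SVP in the gas phase was 5.6 kcal/mol too low.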